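The common partner `[CH2-:9]/[N+:8](C)=[CH:2]\CC` carries a formal positive charge on N8 and a formal negative charge on C9, with an ethyl group on C2 and a methyl group on N8. It meets a terminal alkyne: `C#COC` in the methoxy member and `C#CBr` in the bromo member. For the methoxy member the reaction as drawn is `CC/[CH:2]=[N+:8](/C)[CH2-:9].CO[C:1]#[CH:7]>>CC[C@H:2]1[N:8](C)[CH2:9][CH:7]=[C:1]1OC`. The triple bond joins C1 to C7; C7 bears a hydrogen, and C1 bears the group that varies. That group stands directly on an atom that gains a bond. C2-C1 forms and C9-C7 forms in the same step, closing a five-membered ring that holds N8, and C2-N8 drops to a single bond and C1-C7 to a double bond.

From these structures the forecaster reasoned that the barrier would depend mainly on how readily the alkyne accepts electron density from its nucleophilic partner. It reasoned that the oxygen lone pair of the methoxy group would push into the triple bond and raise the empty level of the alkyne. The forecaster expected that donation to leave C7 electron-rich, at the carbon that would have to accept C9. Bromine should withdraw electrons and lower the empty level. The forecaster concluded that the bromo member would have the lower barrier and assigned the gap a definite value.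

The level here is ωB97M-V/def2-TZVP//B3LYP-D3(BJ)/def2-SVP in the gas phase and the kind of energy electronic energy, save where another is named; a barrier is measured from the separated molecules. The blind forecast that the bromo member would have the lower barrier holds: the barrier in electronic energy above the separated molecules at ωB97M-V/def2-TZVP//B3LYP-D3(BJ)/def2-SVP in the gas phase for the bromo member, -0.1 kcal/mol, is lower than that for the methoxy member, 1.2 kcal/mol. As to the size of the gap, the blind forecast of 3.0 kcal/mol for the gap by which the bromo member would lie below the other, both barriers taken in electronic energy above the separated molecules at ωB97M-V/def2-TZVP//B3LYP-D3(BJ)/def2-SVP in the gas phase, came out 1.7 kcal/mol too large, which counts as a hit. From one member to the other, the barrier in electronic energy above the separated molecules at ωB97M-V/def2-TZVP//B3LYP-D3(BJ)/def2-SVP in the gas phase of the bromo member lies 1.3 kcal/mol below that of the methoxy member. For comparison, the barrier in electronic energy above the separated molecules at B3LYP-D3(BJ)/def2-SVP in the gas phase for the methoxy member, -1.3 kcal/mol, is higher than that for the bromo member, -3.0 kcal/mol.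

Each member's transition state can now be taken bond by bond. By bond order is meant the Wiberg bond order in the IAO basis, by charge the IAO charge, at B3LYP-D3(BJ)/def2-SVP. The bond at the carbon bearing the group is C2-C1, and the bond to set beside it is C9-C7. C2-C1 and C9-C7 are about equally far along at the transition state of the methoxy member; at the transition state of the bromo member, C2-C1 and C9-C7 are about equally far along. The evenness of that change has a number of its own: the methoxy member shows a synchronicity of 0.89 at the transition state of the methoxy member, and the bromo member shows a synchronicity of 0.94 at the transition state of the bromo member. The transition state is early in both members. The two members are about the same in the mean share of their change in bond order that the two forming bonds have made, the charge on C2 and the charge on C9, all at the transition state. The step ends in the ring, and the reaction energy in electronic energy between the separate, relaxed molecules of the two sides at ωB97M-V/def2-TZVP//B3LYP-D3(BJ)/def2-SVP in the gas phase for the bromo member, -94.3 kcal/mol, is higher than that for the methoxy member, -97.5 kcal/mol.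

Next come the two carbons of the former triple bond. At C1, the carbon bearing the group, the charge on C1 at the transition state of the methoxy member, 0.11 e, is more positive than that at the transition state of the bromo member, -0.20 e. At C7, the terminal carbon, the charge on C7 at the transition state of the bromo member, -0.25 e, is more positive than that at the transition state of the methoxy member, -0.38 e.

Does the charge on C7 at the transition state go along with the barrier here?

In this pair the lower barrier in electronic energy above the separated molecules at ωB97M-V/def2-TZVP//B3LYP-D3(BJ)/def2-SVP in the gas phase goes with the less negative charge on C7 at the transition state.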